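`COC(=O)[C:8]1=[C:7](OC)[N:9](C)[C:10](=[O:2])[C:1]1=[O:6]>>COC(=O)[C:8](/[C:7](OC)=[N:9]/C)=[C:1]=[O:6].[C-:10]#[O+:2]`

`COC(=O)[C:8]1=[C:7](Cl)[N:9](C)[C:10](=[O:2])[C:1]1=[O:6]>>COC(=O)[C:8](/[C:7](Cl)=[N:9]/C)=[C:1]=[O:6].[C-:10]#[O+:2]`

Taken from left to right as drawn, the one reaction is a loss of carbon monoxide from a pyrrole-2,3-dione to an imidoylketene and so is the other.

Both reactions start from the same five-membered ring skeleton, with a methyl group on the ring nitrogen, a methyl ester on a ring carbon and two adjacent ring carbonyl groups, and both end with an open chain plus one molecule of carbon monoxide. Reading round the ring on the left-hand side gives C8, C7, N9, C10 and C1, with C8 and C7 joined by the double bond, O2 on C10 and O6 on C1. On the right-hand side the ring is gone. In each reaction two bonds break, N9-C10 and C10-C1, and C10 with O2 stands alone as the carbon monoxide, where C10-O2 rises to a triple bond. N9-C7 rises to a double bond, which gives the chain its imine end. C1-C8 rises to a double bond, which gives the ketene unit of C8, C1 and O6. C8-C7 drops to a single bond. The one changed group sits on C7, on both sides of the arrow: the methoxy member has a methoxy group there, joined through its oxygen, and the chloro member a chlorine atom. C7 is itself an atom whose bonds change, and it is bonded to N9, the atom whose bond to C10 is lost.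

At neither level is a structure relaxed again: reactants and products stand as optimised at B3LYP-D3(BJ)/def2-SVP; which member has the lower, that is the more negative, reaction energy is said only for differences above 1.0 kcal/mol; the reaction energies compared are electronic ones, for the gas phase; both reaction energies are defined alike: the difference between the separate, relaxed molecules of the two sides, with the left-hand side subtracted. The methoxy member has a reaction energy of 30.5 kcal/mol at M06-2X/def2-TZVP, the chloro member one of 24.0 kcal/mol, so that the chloro member lies 6.5 kcal/mol lower. The methoxy member's reaction energy at ωB97M-V/def2-TZVP amounts to 30.4 kcal/mol, the chloro member's to 24.3 kcal/mol; the difference comes to 6.1 kcal/mol, and the lower value belongs to the chloro member. The difference, the chloro member's reaction energy less the methoxy member's, is what a formal exchange would cost or give: the chloro member's reaction forwards together with the methoxy member's backwards. Between M06-2X/def2-TZVP and ωB97M-V/def2-TZVP the shifts in reaction energy are -0.1 kcal/mol for the methoxy member, +0.3 kcal/mol for the chloro member; that takes the difference from -6.5 kcal/mol to -6.1 kcal/mol: a change of 0.4 kcal/mol. Within the class (202 counted pairs from 139 reactions), a reaction energy shifts by 0.3 kcal/mol in the median, a difference by 0.3 kcal/mol (sizes only); eight in ten differences change by 0.7 kcal/mol at most; ranking is possible at M06-2X/def2-TZVP for 144 pairs: at ωB97M-V/def2-TZVP the ranking comes out the same in 136, opposite in none, too close to call in 8; this pair is part of that count. If the pair is a new one of this class, no correction is applied: the difference at M06-2X/def2-TZVP is taken over at ωB97M-V/def2-TZVP, and eight times out of ten that misses by 0.7 kcal/mol or less; the ranking is kept in 136 of 144 ranked pairs; single reaction energies are shifted no more than differences in this class: 0.3 kcal/mol against 0.3 kcal/mol in the median; agreement between the two settings is counted; the accuracy of either level is a separate matter. For this pair the rule is off by 0.4 kcal/mol, a miss within the 0.7 kcal/mol that covers eight pairs in ten; the chloro member stays the lower member, at M06-2X/def2-TZVP and at ωB97M-V/def2-TZVP.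

How often such an estimate holds was counted on some computed cases of the class; for further cases it may hold less often.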